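`C/[N:4]=[C:9](C)/[CH:1]=[C:8](/c1ccc([N+](=O)[O-])cc1)[CH3:2]`

The reactant is a chain of five heavy atoms, N4, C9, C1, C8 and C2, with a substituent on most of its links. N4 carries a methyl group and is double-bonded to C9. C9 carries a methyl group of its own and is joined to C1, a carbon with one hydrogen. C1 is double-bonded to C8, and C8 bears a benzene ring with a nitro group para to it, along with the methyl carbon C2. H2 is one of the three hydrogens on C2.

The reaction as drawn is `C/[N:4]=[C:9](C)/[CH:1]=[C:8](/c1ccc([N+](=O)[O-])cc1)[CH3:2]>>C[NH:4]/[C:9](C)=[CH:1]\[C:8](c1ccc([N+](=O)[O-])cc1)=[CH2:2]`.

As drawn, from left to right, this step is a [1,5] sigmatropic shift of hydrogen from a methyl group, cis to the imine carbon and facing the lone pair of nitrogen, to the nitrogen of a 1-azadiene, giving a dienamine.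

On the right-hand side, C2 carries two hydrogens and N4 carries the former H2 beside its methyl group. The benzene ring and its nitro group stay on C8, and the methyl group stays on C9. Two bonds are marked for change at H2: H2-N4 forms and H2-C2 breaks. Along the chain between them, C9-N4 drops to a single bond, C8-C1 drops to a single bond, C1-C9 rises to a double bond and C2-C8 rises to a double bond. The reactant thus holds a carbon-nitrogen double bond and a carbon-carbon double bond, while the right-hand structure holds two carbon-carbon double bonds and an amine nitrogen on C9.

The drawing names the atoms that change partners, and it stops there. The energy and the position of the transition state have to come from the calculation. What follows is electronic energy at B3LYP-D3(BJ)/def2-SVP in the gas phase, with each barrier counted from the minimum at the reactant end of the path, wherever nothing else is named. Throughout, bond orders are Wiberg bond orders in the IAO basis and charges are IAO charges.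

H2 passes between the two ends of the chain, C2 and N4. Where on that passage does the transition state lie? The transition state is reached at 45% of the stretch of the path in which the bonds change. In the calculation the climb to it comes out as a 21.7 kcal/mol barrier above the minimum at the reactant end of the path, in electronic energy at B3LYP-D3(BJ)/def2-SVP in the gas phase. Beside it stands a 25.9 kcal/mol barrier above the minimum at the reactant end of the path, in electronic energy at ωB97M-V/def2-TZVP//B3LYP-D3(BJ)/def2-SVP in the gas phase.

How far have H2-N4 and H2-C2 come at that transition state? The two forming and breaking bonds have made 51% of their change in bond order at the transition state, on average: by that measure (under 40% early, over 60% late) it is central; where it lies on the way, in per cent of the stretch, is another measure. Along the path the bonds change in one stage.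

The atom to look at along the path is H2, with its distances to N4 and C2. At 48% of the stretch of the path in which the bonds change, the electronic energy at B3LYP-D3(BJ)/def2-SVP in the gas phase is 21.3 kcal/mol above the minimum at the reactant end of the path, with H2-N4 at 1.27 Å (bond order 0.50), H2-C2 at 1.43 Å (0.39). Next on the path, H2 is again the atom to look at: at 96% of that stretch the energy is 6.2 kcal/mol, with H2-N4 at 1.02 Å (bond order 0.83), H2-C2 at 1.90 Å (0.06). The path goes on beyond the point at 96% of that stretch: the energy there is still 6.2 kcal/mol above the minimum at the product end of the path. The calculation finds a 0.0 kcal/mol reaction energy between the minima at the two ends of the path, in electronic energy at B3LYP-D3(BJ)/def2-SVP in the gas phase.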